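Six atoms make up the ring in which the bonds change, and in the reactant `[CH2:2]=[CH:1][O:4][CH2:6]/[CH:7]=[CH:9]\C#N` all six stand in one open chain: C2, C1, O4, C6, C7, C9. With its labels the molecule is `N#C/[CH:9]=[CH:7]\[CH2:6][O:4][CH:1]=[CH2:2]`. It is an ether, and O4 links two carbon fragments. On one side stands C1, a methine carbon joined by a double bond to C2, a methylene end that carries no substituent. On the other side stands C6, a methylene carbon joined to C7, and C7 is joined by a double bond to C9. C9 closes this second fragment and bears the cyano group and one hydrogen. As drawn, the cyano group and C6 stand on the same side of the double bond between C7 and C9, the (Z) arrangement.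

The two ends of the chain meet in the one step drawn: C2-C9 forms and O4-C6 breaks. Around the ring, C1-O4 rises to a double bond and C6-C7 rises to a double bond. C2-C1 drops to a single bond and C7-C9 drops to a single bond. The whole change reads `N#C/[CH:9]=[CH:7]\[CH2:6][O:4][CH:1]=[CH2:2]>>N#C[C@@H:9]([CH2:2][CH:1]=[O:4])[CH:7]=[CH2:6]`.

The product `[CH2:6]=[CH:7][C@@H:9](C#N)[CH2:2][CH:1]=[O:4]` is an open chain with an aldehyde group: O4 is the carbonyl oxygen on C1, and C2 is a methylene link between C1 and C9. The cyano group stays on C9, which also keeps its hydrogen and is a stereocentre in the product, drawn as one configuration. C7 and C6 form a vinyl group on C9, with C6 as its methylene end.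

This reaction's class has a card, which rests on 49 reactions of our own computing; each is, as drawn, a Claisen-type [3,3]-sigmatropic rearrangement of an allyl vinyl or allyl aryl ether, sulfide or amine, and has a path that joins its two ends; all of them are computed here along the path that passes through a boat-shaped saddle point, start from a 6-substituted allyl vinyl ether, and vary in the (Z) group on the end carbon of the allyl part. The level is ωB97M-V/def2-TZVP//B3LYP-D3(BJ)/def2-SVP in the gas phase, the energies are electronic, and a barrier counts from the minimum at the reactant end of the path. On the card the middle eight tenths of the barriers run from 37.4 kcal/mol to 41.1 kcal/mol, around a median of 39.8 kcal/mol. As an estimate for a member left out, the median of the others has a mean absolute error of 1.4 kcal/mol; for 82% of the members it lies within two kcal/mol. Made without this reaction, the estimate is 39.6 kcal/mol. Calculated, the barrier is 41.1 kcal/mol. Among the card's barriers this one lies at the upper edge of the span that holds eight of ten. At 1.5 kcal/mol too low, the estimate's miss is about as large as the card's mean error of 1.4 kcal/mol. At the saddle point, C2-C9 measures 2.44 Å to 2.52 Å in eight of ten of the card's reactions, 2.49 Å by the card's estimate and 2.47 Å in the calculation; O4-C6 measures 1.97 Å to 2.10 Å in eight of ten of the card's reactions, 2.03 Å by the card's estimate and 2.03 Å in the calculation. By how far its bonds have changed, this is a central transition state.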